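Which bonds have to be made and broken in `CN(C)C(=O)[CH2:7][C:9](=O)[N:4]=[N+:5]=[N-:6]>>CN(C)C(=O)[CH2:7][N:4]=[C:9]=O.[N:5]#[N:6]`, and between which labelled atoms?

The step drawn here, read from left to right, is a Curtius rearrangement.

C7-N4 forms, C7-C9 breaks and N4-N5 breaks: one bond is made and two are broken, all in the same step. One reactant molecule gives two product molecules.

The reactant `CN(C)C(=O)[CH2:7][C:9](=O)[N:4]=[N+:5]=[N-:6]` is an acyl azide, and it holds no ring. Read from the left, a nitrogen bearing two methyl groups is bonded to a carbonyl carbon, and this dimethylamide group is attached to the methylene carbon C7. C7 carries two hydrogens and has two carbon neighbours: the amide carbonyl carbon and C9. C9 is the other carbonyl carbon of the chain. It bears a double-bonded oxygen and has single bonds to C7 and N4.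

The azide group is the chain of N4, N5 and N6, drawn with a double bond between N4 and N5 and another between N5 and N6. N5 has a formal positive charge and N6 a formal negative charge. N4 has no formal charge and is bonded to C9 and N5.

Two further bonds change order. C9-N4, drawn single in the reactant, rises to a double bond. N5-N6, drawn double in the reactant, is the triple bond of the dinitrogen molecule `N#N`.

C7 keeps its two hydrogens and its bond to the amide carbonyl carbon, and the dimethylamide group is drawn unchanged on both sides.

New in `CN(C)C(=O)[CH2:7][N:4]=[C:9]=O` is the isocyanate unit: N4 now bears C7 and C9, and C9 bears double bonds to N4 and to its oxygen. Neither product has a formal charge or a ring.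

In this class one molecule passes through the saddle point; level, geometries and harmonic frequencies: B3LYP-D3(BJ)/def2-SVP; an ideal gas, 298.15 K, 1 atm; barriers count from the reactant at its lowest located minimum.

Added here are the changes in zero-point energy and thermal enthalpy and the entropy term, which is minus the temperature times the change in entropy.

This reaction's barrier: 35.8 kcal/mol in electronic energy, 32.4 kcal/mol in free energy; the correction is -3.4 kcal/mol.

By itself the entropy term is -0.7 kcal/mol: on one molecule's way to the saddle point, translation and nearly all rotation stay as they were.

In the 220 reactions counted for this class the median correction is -3.6 kcal/mol, four in five from -4.9 kcal/mol to -3.1 kcal/mol; here it lies inside that range.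

What to try on a further reaction of the class: take off 3.6 kcal/mol, allow a margin of 1.3 kcal/mol; at least four cases in five stayed inside that.

What the median correction gives here, 32.2 kcal/mol, misses the computed 32.4 kcal/mol by 0.2 kcal/mol: inside the margin.

How often such an estimate holds was counted on some computed cases of the class; for further cases it may hold less often.

This step's electronic barrier is better taken from ωB97M-V/def2-TZVP, which on the same geometries gives 27.9 kcal/mol.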